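Which bonds have to be made, and which are lost? You read that off the reaction as drawn: `[CH2:1]=[N+:4]=[N-:8].COC(=O)[CH:3]=[C:6](C)C>>COC(=O)[C@@H:3]1[CH2:1][N:4]=[N:8][C:6]1(C)C`. As drawn, from left to right, this step is a 1,3-dipolar cycloaddition of a diazo compound to an alkene.

What are the two molecules on the left? One is diazomethane, `[CH2:1]=[N+:4]=[N-:8]`: C1 is a methylene end with two hydrogens, doubly bonded to N4, which carries the formal plus charge, and N4 is doubly bonded to N8, which carries the formal minus charge. The other is `COC(=O)[CH:3]=[C:6](C)C`, a methyl ester with a C3-C6 double bond: C3 bears one hydrogen and the ester group, and C6 bears two methyl groups. What stands on the right? One molecule, `COC(=O)[C@@H:3]1[CH2:1][N:4]=[N:8][C:6]1(C)C`, with a ring of five atoms running C3, C1, N4, N8, C6. Which bonds are new? C1-C3 forms, joining the methylene carbon to the carbon with the ester group, and N8-C6 forms, joining the end nitrogen to the carbon with the two methyl groups. Which are gone? C3-C6 drops to a single bond, and C1-N4 drops to a single bond. The formal charges on N4 and N8 are gone as well, and the ring has a double bond between those two atoms. C3 now carries its hydrogen, the ester group, C1 and C6, and it is drawn as a stereocentre of one configuration; C6 carries two methyl groups, C3 and N8.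

Only the level of the energy changes: the geometries are those of B3LYP-D3(BJ)/def2-SVP; the comparison is of electronic energies in the gas phase; a reaction energy is the difference between the separate, relaxed molecules of the two sides. This step's reaction energy is -31.9 kcal/mol at B3LYP-D3(BJ)/def2-SVP and -27.5 kcal/mol at B3LYP-D3(BJ)/def2-TZVP; that is a shift of +4.4 kcal/mol. In this class, with 719 steps counted, the shift has a median of +4.7 kcal/mol, eight of ten from +3.8 kcal/mol to +6.3 kcal/mol; this step is among those counted and lies inside that span. As to a further step of the class, add 4.7 kcal/mol to its reaction energy at B3LYP-D3(BJ)/def2-SVP to estimate the one at B3LYP-D3(BJ)/def2-TZVP; the margin is 1.6 kcal/mol, that span's farthest reach from its median; what the margin covers is the shift's spread among the counted steps, not the error of either level. On this step: -31.9 kcal/mol plus 4.7 kcal/mol gives -27.2 kcal/mol; the calculation at B3LYP-D3(BJ)/def2-TZVP has -27.5 kcal/mol, 0.3 kcal/mol away, inside the margin. B3LYP-D3(BJ)/def2-TZVP puts this step's reaction energy too high: on the same geometries ωB97M-V/def2-TZVP gives -38.5 kcal/mol.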